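Student: How high is the barrier of this pyrrolide step, and how close did a blind forecast come?

Tutor: The forecaster could see the structures, the bonds that change, the level and the medium; it could see no number of the calculation. This is the step in front of it: `O=c1c2c(N)s[c:3]([Cl:2])c2c(nn1-c1ccc(Cl)cc1)C(OCC)=O.c1ccc[n-:8]1>>c1c(ccc(c1)-n1c(=O)c2c(c(C(=O)OCC)n1)[c:3](-[n:8]1cccc1)sc2N)Cl.[Cl-:2]`. As drawn, the step is an attack of an anion on a halogen-bearing aromatic carbon. C3 bears Cl2 and is bonded to the ring sulfur, and N8 is the charged nitrogen of the pyrrolide. C3-N8 forms and C3-Cl2 breaks.

The forecaster reasoned that the fused system around C3 would be strongly electron-poor. It reasoned that the ring nitrogen, the ester group and the ring carbonyl could take up the incoming negative charge, but it was mistaken about the last two: of the three, only the ring's C=N nitrogen can take that charge by resonance. The amino group was expected to dull this activation slightly. The forecaster pictured a single displacement with little or no stable addition intermediate. The forecaster expected C3-N8 to be well formed at the saddle point, but that bond should be clearly longer than in the product. C3-Cl2 should be moderately stretched as the ring carbon puckers. The forecaster thought that a strongly bound ion-dipole pair would raise the barrier. It expected the disturbed thiophene ring to cost energy, and it expected the acceptor groups to recover much of that cost. It guessed one figure for the barrier and one for each of the two bond lengths.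

Now for the numbers: counting starts at the complex of both partners, with gas-phase free energy (low modes after Grimme, 298 K, 1 atm), except where stated. Both energies and geometries come from OrbMol v2, a neural network potential.

Begin with the attacking nitrogen. The optimised transition state has C3-N8 measuring 2.12 Å at the saddle point. The guess of 1.85 Å for C3-N8 turned out 0.27 Å too short. Beside that stands a C3-N8 distance of 1.41 Å at the end of the path.

Next comes the leaving chlorine. The computed structures show C3-Cl2 of length 1.70 Å at the start of the path and a C3-Cl2 distance of 1.74 Å in the transition structure. The guess of 2.05 Å for C3-Cl2 lay 0.31 Å too long.

Lengths are one measure, and bonding can be read in a second way. GFN2-xTB gave both the charges and the Wiberg bond orders. The same saddle point carries a bond order of 0.31 for C3-N8 at the saddle point and a bond order of 0.97 for C3-Cl2.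

That leaves the energies you asked about. The balance of the whole step comes to a -34.9 kcal/mol reaction energy, between the two end minima, where the products remain together as one complex. For the height of the step, the computation returns an 8.6 kcal/mol barrier. The blind forecast of 15.0 kcal/mol for the barrier proved 6.4 kcal/mol too high. The path started from a single initial conformer. The potential approximates ωB97M-V in def2-TZVPD. To agree with DFT on steps of this kind, the energy of the saddle point was lowered by three tenths of a kcal/mol.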